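How far does the barrier of this ring closure shift between two kinds of calculation, and what do I allow for on the next step of its kind?

Start with the groups at the reacting atoms, reading them off the drawing: `C1CC1[C:5](/[CH:9]=[CH:4]\[CH:6]=[CH2:2])=[CH2:3]>>C1CC1[C:5]1=[CH:9][CH:4]=[CH:6][CH2:2][CH2:3]1`. C5 carries a cyclopropyl group, the one substituent on the chain, and the molecule has no heteroatom and no formal charge. The cyclopropyl group keeps its three-membered ring on both sides of the arrow, and none of its bonds is on the list of changes. C5 also holds the methylene end C3 through a double bond. At the other end of the chain, the methylene end C2 is double-bonded to C6. C9, C4 and C6 each carry one hydrogen.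

As drawn, from left to right, this step is a 6 pi electrocyclic ring closure.

Now take the reactant, `[CH2:2]=[CH:6]/[CH:4]=[CH:9]\[C:5](=[CH2:3])C1CC1`, slowly. It is an open-chain triene with six carbons in a row: C3, C5, C9, C4, C6, C2. Its three double bonds are C3-C5, C9-C4 and C6-C2, and the single bonds linking them are C5-C9 and C4-C6. The central double bond, C9-C4, is drawn cis, with C5 and C6 on the same side of it.

One bond forms and none breaks. The new bond is C2-C3, between the two methylene ends, and it closes the chain. C5-C3, C2-C6 and C4-C9 each drop to a single bond. C9-C5 and C6-C4 each rise to a double bond. The product, `[CH:4]1=[CH:6][CH2:2][CH2:3][C:5](C2CC2)=[CH:9]1`, holds a new six-membered ring; C2 and C3 are its two methylene carbons, and C5 bears the cyclopropyl group on a ring double bond.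

Both barriers are electronic energies in the gas phase, counted from the reactant at its lowest located minimum, on geometries from B3LYP-D3(BJ)/def2-SVP. 25.9 kcal/mol at B3LYP-D3(BJ)/def2-SVP, 28.4 kcal/mol at ωB97M-V/def2-TZVP: this step's barrier moves by +2.5 kcal/mol between the two. Its class, 171 steps computed alike, has a median of +1.8 kcal/mol for that change, with eight of ten from +1.0 kcal/mol to +3.1 kcal/mol: this step lies inside that span. Add the class's median to a barrier at B3LYP-D3(BJ)/def2-SVP: in eight of ten or more of these steps the sum lay within 1.3 kcal/mol of the barrier at ωB97M-V/def2-TZVP; on a next step of the class allow for as much. On this step itself 25.9 kcal/mol with the median added gives 27.7 kcal/mol, 0.7 kcal/mol from the 28.4 kcal/mol at ωB97M-V/def2-TZVP: within that allowance.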